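`C[SiH:7](C)[CH2:5][C:2](c1ccccc1F)=[O:8]`

The bonds to make and break sit at the silicon atom, Si7, in `C[SiH:7](C)[CH2:5][C:2](c1ccccc1F)=[O:8]>>C[SiH:7](C)[O:8][C:2](c1ccccc1F)=[CH2:5]`. Si7-O8 forms. Si7-C5 breaks. As drawn, from left to right, this step is a 1,3-shift of a silyl group from carbon to oxygen. The starting material, `C[SiH:7](C)[CH2:5][C:2](=[O:8])c1ccccc1F`, is a ketone, and its labelled atoms make an open chain of four: Si7, C5, C2, O8. Si7 is the silicon of a dimethylsilyl group: it carries two methyl groups, one hydrogen and C5. C5 is a methylene carbon with two hydrogens, and it links the silicon to the carbonyl carbon C2. C2 is double-bonded to O8 and also carries a benzene ring. That ring has a fluorine on the ring carbon next to the one joined to C2, the ortho position. O8 is bonded to C2 alone. The silicon and the oxygen stand at the two ends of the chain, with C5 and C2 between them. The two methyl groups, the hydrogen on Si7 and the fluorinated ring keep their places on both sides of the arrow, and both sides hold the same atoms. In the product, `[CH2:5]=[C:2]([O:8][SiH:7](C)C)c1ccccc1F`, C5-C2 rises to a double bond and C2-O8 drops to a single bond. C5 is now a terminal methylene carbon, with C2 as its one neighbour besides its two hydrogens. O8 now bridges C2 and Si7, so the carbonyl group is gone and a silicon-oxygen-carbon link stands in its place, with C2 carrying O8, C5 and the ring. The geometries come from B3LYP-D3(BJ)/def2-SVP; the barriers, electronic energies in the gas phase, count from the reactant at its lowest located minimum. -4.3 kcal/mol: by so much this step's barrier moves from B3LYP-D3(BJ)/def2-SVP, 33.1 kcal/mol, to ωB97M-V/def2-TZVP, 28.8 kcal/mol. Eight of ten of the 118 steps of its class computed alike show a move between -4.1 kcal/mol and -2.7 kcal/mol, with a median of -3.5 kcal/mol: this step lies under the lower end of that span. In eight of ten or more of these steps the class's median, added to the barrier at B3LYP-D3(BJ)/def2-SVP, gave the barrier at ωB97M-V/def2-TZVP to within 0.8 kcal/mol: on a next step of the class computed alike allow for that much. For this step the sum is 29.6 kcal/mol and the barrier at ωB97M-V/def2-TZVP 28.8 kcal/mol: 0.8 kcal/mol apart, within the allowance; the allowance is the longer of the span's two sides, so a step beyond the span's nearer end can still lie within the allowance; without the median added the miss is 4.3 kcal/mol; this step is one of the 118 steps counted.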